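`Fc1c(F)c(F)c(/[CH:4]=[CH:3]\[CH2:5][O:2][C:8]#[N:1])c(F)c1F`

The ring of atoms in which the bonds change has six members, N1, C8, O2, C5, C3 and C4, in the reaction `Fc1c(F)c(F)c(/[CH:4]=[CH:3]\[CH2:5][O:2][C:8]#[N:1])c(F)c1F>>Fc1c(F)c(F)c([C@H:4]([N:1]=[C:8]=[O:2])[CH:3]=[CH2:5])c(F)c1F`. The reactant is an allyl cyanate. Its oxygen O2 links the cyano carbon C8, which carries N1 through a triple bond, to the methylene carbon C5. C5 is attached to C3, and C3 and C4 share a carbon-carbon double bond, each of them carrying one hydrogen. C4 is the end carbon of the allyl part and bears a phenyl ring with fluorine on all five of its remaining positions. Across the double bond, this fluorinated ring and C5 stand on the same side. C5 carries two hydrogens and no other group. In the reaction the O2-C5 bond breaks and the N1-C4 bond forms. C3-C4 drops to a single bond and C5-C3 rises to a double bond. In the cyanate unit, C8-O2 rises to a double bond and N1-C8 drops to a double bond. The product is an isocyanate in which C4, a stereocentre as drawn, bears the nitrogen N1, and C5 is a terminal methylene end.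

47 reactions that we have computed ourselves make up a card (a summary in numbers, counted over reactions of one class) of this reaction's class: each is, as drawn, a [3,3]-sigmatropic rearrangement of an allylic cyanate or thiocyanate to an isocyanate or isothiocyanate; these reactions all start from an allyl cyanate. The card's members are told apart by the (Z) group on the end carbon of the allyl part of the cyanate; no other drawn feature differs among them. The level is ωB97M-V/def2-TZVP//B3LYP-D3(BJ)/def2-SVP in the gas phase, the energies are electronic, and a barrier counts from the minimum at the reactant end of the path. With 18.9 kcal/mol as their median, eight of ten of the card's barriers fall between 13.8 kcal/mol and 21.0 kcal/mol. As an estimate for a member left out, the median of the others has a mean absolute error of 1.7 kcal/mol; for 70% of the members it lies within two kcal/mol. For this reaction, left out of the count, the card says 18.9 kcal/mol. This reaction's calculated barrier is 22.5 kcal/mol. That lies over the upper end of the span of the card's middle eight tenths. At 3.6 kcal/mol too low, the estimate's miss is larger than the card's mean error of 1.7 kcal/mol. At the saddle point, the card has N1-C4 between 2.42 Å and 2.66 Å in eight of ten reactions and estimates 2.52 Å; calculated: 2.47 Å; the card has O2-C5 between 2.02 Å and 2.08 Å in eight of ten reactions and estimates 2.04 Å; calculated: 2.10 Å.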